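What can be read off the drawings before any energy is asked for? In `Cl[C:9]1=[CH:3]C[CH:2]=[CH:4]1` the chlorine sits on C9, next to the reacting carbon C3, and C9 is joined to C4, which leads on to C2. A five-membered ring holds these carbons. In `N#C[CH:6]=[CH2:7]` the cyano group sits on C6, and C7 is a methylene end. Two bonds form: C3-C7 forms and C2-C6 forms. C9-C4 rises to a double bond, while C3-C9 drops to a single bond, C4-C2 drops to a single bond and C7-C6 drops to a single bond. At the saddle point the reacting atoms form a ring of six, in the exo shape, and the product is `N#C[C@H]1C[C@H]2C[C@@H]1C=C2Cl`.

How high would one place the climb from the drawings alone? The forecaster reasoned that the ring keeps the diene ready to react, so that shaping it should cost next to nothing. It thought that the cyano group should ease the climb relative to a plain alkene, and that the chlorine should change the height hardly at all. For the reaction energy the forecaster argued that trading two pi bonds for two sigma bonds should release much energy.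

A height means nothing until its convention is fixed: barriers are counted from the separated molecules; unless something else is named they are given in electronic energy, in the gas phase, at ωB97M-V/def2-TZVP//B3LYP-D3(BJ)/def2-SVP. For this saddle point the calculation finds a barrier in electronic energy above the separated molecules at ωB97M-V/def2-TZVP//B3LYP-D3(BJ)/def2-SVP in the gas phase that comes to 13.4 kcal/mol. On that height, the blind forecast of 17.5 kcal/mol for the barrier in electronic energy above the separated molecules at ωB97M-V/def2-TZVP//B3LYP-D3(BJ)/def2-SVP in the gas phase lies 4.1 kcal/mol over the calculated value. The blind forecast of -36.0 kcal/mol for the reaction energy in electronic energy between the separate, relaxed molecules of the two sides at ωB97M-V/def2-TZVP//B3LYP-D3(BJ)/def2-SVP in the gas phase lies 3.6 kcal/mol under the calculated value.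

Which kind of energy is meant? Zero-point energy is the vibrational energy that a molecule keeps even in its lowest state. With it included, the same saddle point has a barrier in electronic energy with zero-point energy above the separated molecules at ωB97M-V/def2-TZVP//B3LYP-D3(BJ)/def2-SVP in the gas phase that comes to 15.5 kcal/mol. Next comes a barrier in enthalpy above the separated molecules at ωB97M-V/def2-TZVP//B3LYP-D3(BJ)/def2-SVP in the gas phase that comes to 14.6 kcal/mol. The free energy brings a barrier in free energy (harmonic, 1 atm) above the separated molecules at ωB97M-V/def2-TZVP//B3LYP-D3(BJ)/def2-SVP in the gas phase that comes to 28.2 kcal/mol. With the low modes treated differently, one obtains a barrier in free energy (low modes after Grimme, 1 atm) above the separated molecules at ωB97M-V/def2-TZVP//B3LYP-D3(BJ)/def2-SVP in the gas phase that comes to 28.5 kcal/mol. What does the standard state do? Changing it in the harmonic treatment leaves a barrier in free energy (harmonic, 1 M) above the separated molecules at ωB97M-V/def2-TZVP//B3LYP-D3(BJ)/def2-SVP in the gas phase that comes to 26.3 kcal/mol.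

And what does the level of theory do to one and the same geometry? Side by side, on the geometries optimised at B3LYP-D3(BJ)/def2-SVP, the saddle point's and those of the minima on both sides, the barrier in electronic energy above the separated molecules in the gas phase comes to 7.6 kcal/mol at B3LYP-D3(BJ)/def2-SVP, 9.6 kcal/mol at M06-2X/6-31G(d), 12.6 kcal/mol at M06-2X/def2-TZVP, 4.8 kcal/mol at PBE0-D3(BJ)/def2-SVP and 13.4 kcal/mol at ωB97M-V/def2-TZVP.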